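`C/[N:2]=[C:1](\C1CCC1)[O:6][C:9](C)=O`

Two bonds to make and break, N2-C9 and O6-C9, stand in this reaction: `C/[N:2]=[C:1](\C1CCC1)[O:6][C:9](C)=O>>C[N:2]([C:1](C1CCC1)=[O:6])[C:9](C)=O`. The step drawn here, read from left to right, is a Mumm rearrangement. The reactant `C/[N:2]=[C:1](/[O:6][C:9](C)=O)C1CCC1` is a single neutral molecule with no formal charges. Its nitrogen, N2, carries a methyl group and is joined by a double bond to C1. C1 holds two further groups: a cyclobutyl group, which is a ring of four carbons attached through one of them, and O6, by a single bond. O6 is the bridge of the molecule, and its other bond goes to C9, the carbon of an acetyl group. C9 carries a methyl group and a doubly bound oxygen of its own, and that oxygen has no label. N2 and C9 share no bond in the reactant; the chain from one to the other runs through C1 and O6.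

The acetyl group leaves O6 and lands on N2: N2-C9 forms and O6-C9 breaks. C1-N2 drops to a single bond, and C1-O6 rises to a double bond. The cyclobutyl ring stays as drawn through these changes. One molecule goes in and one molecule comes out, with the same atoms on both sides. In the product `C[C:9](=O)[N:2](C)[C:1](=[O:6])C1CCC1`, N2 bears three carbons, its methyl group, C1 and C9, and C1 now bears O6 as a doubly bound oxygen.

Gas phase, electronic energies, barriers from the reactant at its lowest located minimum; the geometries come from B3LYP-D3(BJ)/def2-SVP. 17.2 kcal/mol at B3LYP-D3(BJ)/def2-SVP, 18.6 kcal/mol at ωB97M-V/def2-TZVP: this step's barrier moves by +1.4 kcal/mol between the two. Among the 110 steps of its class computed alike the median move is +1.9 kcal/mol; between +0.8 kcal/mol and +2.7 kcal/mol lie eight of ten: this step lies inside that span. For a next step of this class computed alike: add the class's median to the barrier at B3LYP-D3(BJ)/def2-SVP and allow for 1.1 kcal/mol: in eight of ten or more of these steps the sum lay that near the barrier at ωB97M-V/def2-TZVP. On this step itself 17.2 kcal/mol with the median added gives 19.1 kcal/mol, 0.5 kcal/mol from the 18.6 kcal/mol at ωB97M-V/def2-TZVP: within that allowance; with nothing added the two barriers lie 1.4 kcal/mol apart; this step is itself among the 110 steps counted.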